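What happens to the bonds in `C[C:5]#[CH:8].FC(F)(F)c1ccc([S:2][OH:6])cc1>>C[C:5](=[CH2:8])[S@:2](c1ccc(C(F)(F)F)cc1)=[O:6]`, and how high is the barrier of this step?

Two bonds have to be made, C8-H6 and C5-S2, and one has to be broken, O6-H6. As drawn, from left to right, this step is a syn addition of a sulfenic acid to an alkyne over five centres, giving the vinyl sulfoxide.

Start with the two molecules on the left of the arrow. The first is propyne, a three-carbon alkyne. Its atoms C5 and C8 are joined by a triple bond, C5 carries a methyl group, and C8, the end of the chain, carries one hydrogen. The second molecule is an aryl sulfenic acid. Its sulfur, S2, is bonded to a benzene ring and to O6, and O6 carries H6. That ring bears a trifluoromethyl group at the para position, across from S2.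

Now read the labels across the arrow. Of the two alkyne carbons, C8 is the one that takes up H6. C5, the carbon with the methyl group, is the one that takes up S2.

In the product, C8-C5 is drawn as a double bond. C8 is a methylene end with two hydrogens, and C5 bears the methyl group and S2. S2 bears the aryl ring, C5 and O6, and the sulfur-oxygen bond is drawn double, with no hydrogen left on O6. The drawing also gives S2 a defined configuration.

In this class two molecules meet at the saddle point; level, geometries and harmonic frequencies: B3LYP-D3(BJ)/def2-SVP; ideal gases, 298.15 K, 1 atm each; barriers count from the separated molecules. To reach a free energy of activation the electronic barrier is corrected for zero-point energy, for thermal enthalpy and, through minus the temperature times its change, for entropy. A correction of +9.9 kcal/mol leads from this step's barrier of 7.3 kcal/mol in electronic energy to 17.2 kcal/mol in free energy. At the saddle point the two partners travel and tumble as one body; the free motion that is lost shows in the entropy term, +12.2 kcal/mol by itself. Four in five of 338 counted steps of the class show a correction from +9.4 kcal/mol to +12.2 kcal/mol, median +10.7 kcal/mol; this step's correction lies inside that range. The rule to carry over: electronic barrier plus 10.7 kcal/mol gives the barrier in free energy, within 1.5 kcal/mol for at least four in five counted steps. Here: 18.0 kcal/mol by the sum, 17.2 kcal/mol by the calculation: 0.8 kcal/mol apart, inside the margin.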